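Start with what the forecaster could see, and what it could not. It saw the two drawn molecules, the product, the list of bonds that change, and the question. It saw no energy, no length, no bond order. You are in the same seat for a moment, so look at the drawings with me.

Partner A is `C[CH:6]=[C:1]=O`, which bears C1 and C6, and partner B is `[CH:2]1=[CH:8]OCCC1`, which bears C2 and C8. In the product `C[C@@H:6]1[C:1](=O)[C@H:2]2CCCO[C@@H:8]12` these four carbons make a four-membered ring joined to the six-membered ring that holds the oxygen. C1 carries the carbonyl oxygen and C6 carries the methyl group. C8 is bonded to the ring oxygen and C2 is its neighbour in the double bond. C1-C2 forms and C6-C8 forms, both in the same step.

How did the forecaster go on from there? The forecaster reasoned that the ring oxygen pushes electrons into the double bond and that C2 should be the nucleophilic end. It reasoned that C1 should be the electrophilic carbon. The forecaster concluded that C1-C2 would be made ahead of C6-C8. It expected C1-C2 to be fairly short at the saddle point, and it expected C6-C8 to be still long there. The forecaster thought that the ring oxygen could steady the positive charge growing on C8, and it expected this to keep the barrier down. The forecaster argued that the saddle point should come early, since it pictured only one of the two new bonds as developed.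

Now to the optimised geometry. What separates the two carbons that carry the carbonyl group and the neighbour of C8? The saddle point shows C1-C2 measuring 1.74 Å at the transition state. The forecast of 1.85 Å for C1-C2 was 0.11 Å too long, which counts as a hit. And the other pair of carbons? There the structure has C6-C8 measuring 2.73 Å. On that distance, the forecast of 2.75 Å for C6-C8 was 0.02 Å too long, which counts as a hit.

Lengths are one way of asking how far a bond has come; bond orders are another. A word on terms: by bond order is meant the Wiberg bond order in the IAO basis, by charge the IAO charge, at B3LYP-D3(BJ)/def2-SVP. In those terms, C1-C2 has made 68% of its change in bond order at the transition state, and C6-C8 has made 18% of its change in bond order. Over the pair, the two forming bonds have made 43% of their change in bond order on average. Where on the path does that put the saddle point? The blind forecast that the transition state would be early does not hold: this is a central transition state.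

You may also ask where the electrons go while this happens. According to the charges, partner B has given up 0.35 e of charge at the transition state.

That leaves the height of the climb, and here you need a convention: unless something else is named, an energy here is an enthalpy at ωB97M-V/def2-TZVP on geometries from B3LYP-D3(BJ)/def2-SVP in the gas phase, and a barrier is counted from the separated molecules. How high is it? The calculation gives a barrier of 23.2 kcal/mol in enthalpy above the separated molecules at ωB97M-V/def2-TZVP//B3LYP-D3(BJ)/def2-SVP in the gas phase. For this height, the blind forecast of 15.0 kcal/mol for the barrier in enthalpy above the separated molecules at ωB97M-V/def2-TZVP//B3LYP-D3(BJ)/def2-SVP in the gas phase was 8.2 kcal/mol too low.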